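The problem I set myself: take the reaction `N/[CH:3]=[CH:1]\N[CH:4](O)[CH:2]=O>>N[CH:3]([CH:2]=O)[CH:1]1N[CH:4]1O`, one molecule on each side. How high is the barrier, and what is the reaction energy? The convention for the answer is this: barriers are counted from the reactant as the data set optimised it on its own; unless something else is named they are given in electronic energy, in the gas phase, at B3LYP-D3/TZVP. The energies are the RGD1 data set's own, at B3LYP-D3/TZVP; the set assigned the saddle point to this reaction with a trained classifier and reports no path followed from it at a DFT level; bond orders and charges are ours, at B3LYP-D3(BJ)/def2-SVP on the data set's geometries.

I begin with the drawn structures. In the reactant, C4 bears a hydroxyl group, a nitrogen and the aldehyde carbon C2. That same nitrogen is bonded to C1, and C1 is doubly bonded to C3, which bears an amino group. In the product, C4, the nitrogen and C1 make a ring of three atoms. The aldehyde group now stands on C3.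

I list the changes. C4-C1 forms. C2-C3 forms. C4-C2 breaks. C1-C3 drops to a single bond. So the formyl group leaves one carbon and is found on another, and the small ring closes.

What kind of transition state does that make? I count the reacting atoms: C4, C1, C3, C2. They form a ring of four atoms. That is settled by the list of bonds alone.

Now the open questions. How long are the three forming and breaking bonds at the saddle point? The calculation gives C4-C1 at 1.94 Å and C2-C3 at 1.74 Å and C4-C2 at 2.03 Å at the transition state.

How far has each bond come? I need a measure for that: the charges are IAO charges and the bond orders are of Wiberg's kind, in the IAO basis, at B3LYP-D3(BJ)/def2-SVP on the data set's geometries. On the ring-closing bond, C4-C1 has made 29% of its change in bond order at the transition state. On the new bond to the aldehyde carbon, C2-C3 has made 63% of its change in bond order. On the breaking bond, C4-C2 has made 55% of its change in bond order.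

Which of the two new bonds has come further? By the calculation, at the transition state, C2-C3 is further along than C4-C1. And the breaking bond against the ring closure? Here C4-C2 is further along than C4-C1 at the transition state.

What is left of the double bond? The calculation shows C1-C3 with a bond order of 1.14 at the transition state.

Where does the saddle point stand between the two sides? I take the mean: on average the three forming and breaking bonds stand at 49% of their change in bond order. By that measure, the saddle point is central.

Now the energies. How high is the climb for a four-membered arrangement in which a carbon-carbon bond breaks? The calculation gives a barrier of 71.7 kcal/mol in electronic energy at B3LYP-D3/TZVP in the gas phase (above the reactant as the data set optimised it on its own).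

How does the product, with its three-membered ring, stand against the reactant? The calculation gives a reaction energy of 15.2 kcal/mol in electronic energy at B3LYP-D3/TZVP in the gas phase (between the molecules of the two sides, each as the data set optimised it on its own).

And the way back? For the reverse reaction the calculation gives a 56.5 kcal/mol reverse barrier in electronic energy at B3LYP-D3/TZVP in the gas phase (above the product as the data set optimised it on its own).

In short: a barrier of 71.7 kcal/mol in electronic energy at B3LYP-D3/TZVP in the gas phase (above the reactant as the data set optimised it on its own); a reaction energy of 15.2 kcal/mol in electronic energy at B3LYP-D3/TZVP in the gas phase (between the molecules of the two sides, each as the data set optimised it on its own).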